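`CO[C:5]1=[N:4][C@H:2](c2cccc(Cl)c2)[CH2:3]1`

A methoxy group sits on C5, and a meta-chlorophenyl group sits on C2, which also carries one hydrogen. C3 is a methylene carbon with two hydrogens and stands between C2 and C5, while N4 carries no substituent. The reactant is `COC1=N[C@H](c2cccc(Cl)c2)C1`. Its ring has four members, three carbons and one nitrogen, and holds one double bond, between carbon and nitrogen. In the labelled structure, `CO[C:5]1=[N:4][C@H:2](c2cccc(Cl)c2)[CH2:3]1`, the ring runs from C5 to N4, on to C2 and C3, and back to C5, and its double bond joins C5 and N4. C2 is the one stereocentre of the molecule, drawn with a defined configuration. The chlorine stands on the aryl ring, at a meta position relative to the carbon bound to C2. The reaction as drawn is `CO[C:5]1=[N:4][C@H:2](c2cccc(Cl)c2)[CH2:3]1>>CO[C:5](/[N:4]=[CH:2]/c1cccc(Cl)c1)=[CH2:3]`. In this step the ring opens: C3-C2 breaks, C3-C5 rises to a double bond, N4-C2 rises to a double bond, and C5-N4 drops to a single bond. The product, `C=C(/N=C/c1cccc(Cl)c1)OC`, is an open chain with no ring apart from the aryl ring, and its labelled form, `CO[C:5](/[N:4]=[CH:2]/c1cccc(Cl)c1)=[CH2:3]`, shows the sequence C3, C5, N4, C2. C3 keeps its two hydrogens and is the methylene end of the chain. The methoxy group stays on C5, which also bears N4. The meta-chlorophenyl group stays on C2, which keeps its one hydrogen and is the other end of the chain. C2 is a stereocentre in the reactant alone. Reactant and product are isomers: no atom enters or leaves, and no hydrogen moves from one atom to another.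

This reaction's class has a card, which rests on 41 reactions of our own computing; each is, as drawn, a four-electron ring opening of a 1-azetine, and has a path that joins its two ends; all of them are computed here along the path that forms the new carbon-nitrogen double bond in the (E) form, and start from a 2-methoxy-1-azetine with a group at position 4. Energies are electronic energies at ωB97M-V/def2-TZVP//B3LYP-D3(BJ)/def2-SVP in the gas phase; a barrier counts from the minimum at the reactant end of the path. From 27.7 kcal/mol to 38.9 kcal/mol run the middle eight tenths of the card's barriers; the median of all is 34.8 kcal/mol. The card's test on itself: each member is left out in turn and given the median of the others; the mean absolute error is 2.9 kcal/mol, and 54% of the estimates lie within two kcal/mol. The card's estimate for this reaction, made without it, comes to 34.8 kcal/mol. The barrier from the calculation itself is 34.2 kcal/mol. Against the card's middle eight tenths this barrier lies inside the span. The estimate came out 0.6 kcal/mol too high, a miss smaller than the card's mean error of 2.9 kcal/mol. At the saddle point, for C3-C2 eight of ten of the card's reactions have 2.12 Å to 2.17 Å, the card estimates 2.16 Å, and the calculation gives 2.16 Å. Judged by how far the bond changes have come, the transition state is central.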